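To the forecaster, the step looked like a single cyclic exchange in which two hydrogen atoms are handed over while one carbon-carbon bond is cut. The forecaster pictured this cyclic array as large and floppy, and it reasoned that both partners would have to bend away from their comfortable shapes to reach it. The forecaster argued that cutting a saturated carbon-carbon bond should be costly, since it mistakenly saw nothing in either partner that would stabilise a radical or an ionic fragment, when in fact the hydroxyl oxygen can stabilise a radical or a cation on its own carbon. It reasoned that a saturated carbon would be a poor acceptor for the hydrogen leaving nitrogen. It thought that the nitrile nitrogen would be only weakly basic and would pull weakly on the hydroxyl hydrogen. The forecaster assumed, again mistakenly, that no delocalisation would be available to reduce the cost, though the lone pair of the amino nitrogen is conjugated with the nitrile. From these reasons the forecaster expected a very high barrier. It also expected a late transition state, in which the new bond from carbon to hydrogen would be substantially formed and the old bond from nitrogen to hydrogen would be clearly stretched. Both lengths were expected to be equal and to lie near the midpoint typical of hydrogen transfer between nitrogen and carbon.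

The drawn structures fix what has to change. The reactants are the alcohol `C[CH2:11][CH2:2][OH:10]` and the cyanamide `[NH2:9][C:1]#[N:7]`. The products are `[O:10]=[CH2:2]`, `C[CH3:11]` and `[NH:7]=[C:1]=[NH:9]`. Between the two sides C11-H9 forms and H10-N7 forms. N9-H9 breaks, O10-H10 breaks and C2-C11 breaks. The reacting atoms form a ring of eight atoms at the transition state.

The geometry of that ring comes next. The saddle point shows lengths of 1.28 Å for C11-H9 and 1.67 Å for H10-N7 and 1.52 Å for N9-H9 and 1.03 Å for O10-H10 and 2.15 Å for C2-C11 at the transition state. For what follows, the charges are IAO charges and the bond orders are of Wiberg's kind, in the IAO basis, at B3LYP-D3(BJ)/def2-SVP on the data set's geometries. On the hydrogen handed from nitrogen to carbon: N9-H9 stands at 67% of its change in bond order at the transition state, and C11-H9 stands at 53% of its change in bond order. On the carbon-carbon bond: C2-C11 stands at 62% of its change in bond order. On the hydroxyl hydrogen: O10-H10 stands at 25% of its change in bond order, and H10-N7 stands at 19% of its change in bond order. Two comparisons set the two hydrogen transfers side by side: at the transition state, N9-H9 is further along than O10-H10, and C11-H9 is further along than H10-N7 at the transition state. Over the whole ring, the several forming and breaking bonds have made 45% of their change in bond order on average at the transition state. The skeleton of the cyanamide shows an N9-C1 bond order of 1.46 and a C1-N7 bond order of 2.44, and the carbon-oxygen bond of the alcohol shows a C2-O10 bond order of 1.38. The charges at the cut carbon-carbon bond are -0.40 e on C11 and 0.10 e on C2.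

The question of height remains. For the energies, barriers are counted from the separate reactants, each as the data set optimised it on its own; unless something else is named they are given in electronic energy, in the gas phase, at B3LYP-D3/TZVP. The saddle point and the energies, at B3LYP-D3/TZVP, come from the RGD1 data set, which assigned the saddle point to this reaction with a trained classifier and reports no path followed from it at a DFT level; ours, on the data set's geometries, are the bond orders and charges, at B3LYP-D3(BJ)/def2-SVP. The calculation gives a barrier in electronic energy at B3LYP-D3/TZVP in the gas phase (above the separate reactants, each as the data set optimised it on its own) that comes to 64.1 kcal/mol. Between the two sides it gives a reaction energy of 15.8 kcal/mol in electronic energy at B3LYP-D3/TZVP in the gas phase (between the molecules of the two sides, each as the data set optimised it on its own). For the back reaction it gives a 48.3 kcal/mol reverse barrier in electronic energy at B3LYP-D3/TZVP in the gas phase (above the separate products, each as the data set optimised it on its own).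

On the barrier: the blind forecast of 72.0 kcal/mol for the barrier in electronic energy at B3LYP-D3/TZVP in the gas phase (above the separate reactants, each as the data set optimised it on its own) lies 7.9 kcal/mol over the calculated value. On the position of the transition state: the blind forecast that the transition state would be late does not hold: the saddle point is central. On the forming bond to carbon: the blind forecast of 1.35 Å for C11-H9 at the transition state is 0.07 Å longer than the calculated value and counts as a hit. On the breaking bond to nitrogen: the forecast of 1.35 Å for N9-H9 is 0.17 Å shorter than the calculated value.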